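`Cl[C:3]([CH:1]=[CH2:8])=[CH2:5].CC(C)C(=O)[CH:2]=[CH2:6]`

A chlorine atom sits on C3 of `Cl[C:3]([CH:1]=[CH2:8])=[CH2:5]`, and C3 is bonded to C1 and to C5. The methylene ends of this molecule are C5 and C8. In `CC(C)C(=O)[CH:2]=[CH2:6]` a carbonyl group sits on C2, with an isopropyl group on its far side, and C6 is the methylene end bonded to C2.

The step as drawn is `Cl[C:3]([CH:1]=[CH2:8])=[CH2:5].CC(C)C(=O)[CH:2]=[CH2:6]>>CC(C)C(=O)[C@H:2]1[CH2:8][CH:1]=[C:3](Cl)[CH2:5][CH2:6]1`. The step drawn here, read from left to right, is a Diels-Alder reaction.

Which bonds change? Two bonds form, C8-C2 and C5-C6, so a six-membered ring closes in the drawn product, with the chlorine atom still on C3. C8-C1 drops to a single bond, C3-C5 drops to a single bond and C2-C6 drops to a single bond, while C1-C3 rises to a double bond.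

At which level were the structures found? The saddle point and the minima on both sides were optimised at B3LYP-D3(BJ)/def2-SVP in the gas phase. At the saddle point the reacting atoms form a ring of six atoms, and its shape is exo, with the carbonyl group on C2 turned s-cis to the C2-C6 double bond. Each other level here is a single point on those optimised structures.

How high is the barrier, and what does each level make of this saddle point? Here the level is B3LYP-D3(BJ)/def2-SVP in the gas phase, energies are told in electronic energy and a barrier is measured from the separated molecules, save where something else is named. The calculation gives a barrier of 8.5 kcal/mol in electronic energy above the separated molecules at B3LYP-D3(BJ)/def2-SVP in the gas phase. A single point yields a barrier of 11.1 kcal/mol in electronic energy above the separated molecules at M06-2X/6-31G(d)//B3LYP-D3(BJ)/def2-SVP in the gas phase. The remaining single point brings a barrier of 6.7 kcal/mol in electronic energy above the separated molecules at PBE0-D3(BJ)/def2-SVP//B3LYP-D3(BJ)/def2-SVP in the gas phase.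

What separates the two ends of the step? This reaction has a reaction energy that comes to -47.2 kcal/mol in electronic energy between the separate, relaxed molecules of the two sides at B3LYP-D3(BJ)/def2-SVP in the gas phase. The first single point yields a reaction energy that comes to -52.9 kcal/mol in electronic energy between the separate, relaxed molecules of the two sides at M06-2X/6-31G(d)//B3LYP-D3(BJ)/def2-SVP in the gas phase. The second brings a reaction energy that comes to -57.7 kcal/mol in electronic energy between the separate, relaxed molecules of the two sides at PBE0-D3(BJ)/def2-SVP//B3LYP-D3(BJ)/def2-SVP in the gas phase.

By how much does each barrier differ from that of the level where the geometry was found? From B3LYP-D3(BJ)/def2-SVP to M06-2X/6-31G(d)//B3LYP-D3(BJ)/def2-SVP the barrier, counted from the separated molecules, rises by 2.6 kcal/mol; both barriers are in electronic energy in the gas phase. For the remaining single point, from B3LYP-D3(BJ)/def2-SVP to PBE0-D3(BJ)/def2-SVP//B3LYP-D3(BJ)/def2-SVP the barrier, counted from the separated molecules, falls by 1.8 kcal/mol; both barriers are in electronic energy in the gas phase.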